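`CO[C:7]1=[CH:2]C[CH:3]=[CH:4]1.COC(=O)C[CH:6]=[O:9]`

The methoxy group sits on C7, an inner carbon of the ring diene, and C7 is bonded directly to the terminus C2. The other terminus, C3, is linked to C2 through the ring methylene and lies next to C4. On the second molecule, the aldehyde carbon C6 carries a methylene that joins it to the methyl ester. The step as drawn is `CO[C:7]1=[CH:2]C[CH:3]=[CH:4]1.COC(=O)C[CH:6]=[O:9]>>COC(=O)C[C@@H:6]1[C@H:3]2C[C@H:2]([C:7](OC)=[CH:4]2)[O:9]1`. As drawn, from left to right, this step is a hetero-Diels-Alder reaction of a diene with a heterodienophile. Two bonds form, C3-C6 and C2-O9. C6-O9, C3-C4 and C7-C2 each drop to a single bond, and C4-C7 rises to a double bond. The reacting atoms form a ring of six atoms in an endo transition state.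

The forecaster reasoned that the methoxy group would concentrate the nucleophilic character on C2. The forecaster reasoned that the aldehyde carbon C6 would be the electrophile, and it judged the pairing of C6 with the less enriched terminus C3 to be an imperfect polar match. The forecaster concluded that this should push the barrier away from the low end. The ester one carbon from C6 was thought to lower it slightly. For the reaction energy, the forecaster reasoned that trading a carbonyl pi bond and a carbon-carbon pi bond for one carbon-oxygen and one carbon-carbon sigma bond should release energy. It expected less release than an all-carbon cycloaddition would give.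

Here the level is ωB97M-V/def2-TZVP//B3LYP-D3(BJ)/def2-SVP in the gas phase, energies are told in electronic energy and a barrier is measured from the separated molecules, save where something else is named. The calculation gives a barrier of 21.0 kcal/mol in electronic energy above the separated molecules at ωB97M-V/def2-TZVP//B3LYP-D3(BJ)/def2-SVP in the gas phase. The blind forecast of 25.0 kcal/mol for the barrier in electronic energy above the separated molecules at ωB97M-V/def2-TZVP//B3LYP-D3(BJ)/def2-SVP in the gas phase turned out 4.0 kcal/mol too high.

Zero-point energy is the vibrational energy that a molecule retains even in its lowest state. Counting that term, the saddle point stands at a barrier of 23.7 kcal/mol in electronic energy with zero-point energy above the separated molecules at ωB97M-V/def2-TZVP//B3LYP-D3(BJ)/def2-SVP in the gas phase. Passing to enthalpy, the step has a barrier of 22.6 kcal/mol in enthalpy above the separated molecules at ωB97M-V/def2-TZVP//B3LYP-D3(BJ)/def2-SVP in the gas phase. Free energy brings a barrier of 38.0 kcal/mol in free energy (harmonic, 1 atm) above the separated molecules at ωB97M-V/def2-TZVP//B3LYP-D3(BJ)/def2-SVP in the gas phase. The treatment of low modes gives a barrier of 38.3 kcal/mol in free energy (low modes after Grimme, 1 atm) above the separated molecules at ωB97M-V/def2-TZVP//B3LYP-D3(BJ)/def2-SVP in the gas phase. A change of standard state gives a barrier of 36.1 kcal/mol in free energy (harmonic, 1 M) above the separated molecules at ωB97M-V/def2-TZVP//B3LYP-D3(BJ)/def2-SVP in the gas phase. With both changes, the step has a barrier of 36.4 kcal/mol in free energy (low modes after Grimme, 1 M) above the separated molecules at ωB97M-V/def2-TZVP//B3LYP-D3(BJ)/def2-SVP in the gas phase.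

One set of structures, the saddle point and the minima on both sides as optimised at B3LYP-D3(BJ)/def2-SVP, gives a barrier in electronic energy above the separated molecules in the gas phase of 14.6 kcal/mol at B3LYP-D3(BJ)/def2-SVP, 13.9 kcal/mol at B3LYP-D3(BJ)/6-31G(d), 20.5 kcal/mol at B3LYP-D3(BJ)/def2-TZVP, 17.4 kcal/mol at M06-2X/6-31G(d) and 21.0 kcal/mol at ωB97M-V/def2-TZVP. With B3LYP-D3(BJ)/def2-SVP as the reference, B3LYP-D3(BJ)/6-31G(d)//B3LYP-D3(BJ)/def2-SVP moves the barrier, counted from the separated molecules, by no more than 0.7 kcal/mol, in electronic energy in the gas phase: the two values count as about the same. With B3LYP-D3(BJ)/def2-SVP as the reference, B3LYP-D3(BJ)/def2-TZVP//B3LYP-D3(BJ)/def2-SVP gives a barrier, counted from the separated molecules, that is 5.9 kcal/mol higher, in electronic energy in the gas phase. Next, with B3LYP-D3(BJ)/def2-SVP as the reference, M06-2X/6-31G(d)//B3LYP-D3(BJ)/def2-SVP gives a barrier, counted from the separated molecules, that is 2.8 kcal/mol higher, in electronic energy in the gas phase.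

The path closes with a reaction energy of -10.5 kcal/mol in electronic energy between the minima at the two ends of the path at ωB97M-V/def2-TZVP//B3LYP-D3(BJ)/def2-SVP in the gas phase. The same two minima also give a reaction energy of -6.0 kcal/mol in electronic energy between the minima at the two ends of the path at B3LYP-D3(BJ)/def2-SVP in the gas phase. The relaxed molecules give a reaction energy of -14.7 kcal/mol in electronic energy between the separate, relaxed molecules of the two sides at ωB97M-V/def2-TZVP//B3LYP-D3(BJ)/def2-SVP in the gas phase. The blind forecast of -15.0 kcal/mol for the reaction energy in electronic energy between the separate, relaxed molecules of the two sides at ωB97M-V/def2-TZVP//B3LYP-D3(BJ)/def2-SVP in the gas phase turned out 0.3 kcal/mol too low, which counts as a hit.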